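How high is the barrier for the first move of this ring? Here is the drawing: `[CH2:7]1[CH2:2][N:5]([CH2:8][C@@H:4]([NH:1]C(c2nc3c(s2)CN(C)CC3)=O)[C@H:6]1[NH:3]C(=O)c1[nH]c2c(cc(Cl)cc2)c1)C(=O)N(C)C`. The moving part is the ring C4-C8-N5-C2-C7-C6. The atom N5 carries a dimethyl urea group. C4 holds the amide nitrogen N1, whose carbonyl leads to a thiazole fused to another ring that holds a methylated nitrogen. C6 holds the amide nitrogen N3, whose carbonyl leads to a chloroindole. No bond forms or breaks: this is a piperidine ring moving out of its chair. In the chair, N1 on C4 is axial and N3 on C6 is equatorial. The path starts from this chair, which need not be the lower one. The ring begins as a chair and ends as a twist-boat. The source of both energies and geometries is the neural network potential OrbMol v2.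

The forecaster began from N5, which carries the urea group and sits almost flat, and reasoned that this eased torsion around C8 and C2 and made the ring a little easier to distort than cyclohexane. The forecaster took the amides on C4 and C6 as gauche in the chair and saw the axial N1 amide touching only one hydrogen across the ring, a small strain that leaving the chair relieved, which pulled the end energy down a bit. In the gas phase the forecaster pictured an internal hydrogen bond between the neighbouring amides, perhaps with the indole and thiazole arms stacked. A twist form could keep that contact, the forecaster thought, but the eclipsed C4-C6 bond on the way there strained it, and that kept the barrier from falling far. The bulky arms, the forecaster reasoned, could reorganise only partly during the motion. Finally the forecaster trimmed the usual gap between a twist form and a chair to allow for the flat N5 and the relieved strain, and settled on a barrier a little under the usual chair-to-twist figure.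

Now the calculation. The scale is gas-phase electronic energy, from the first minimum. The path out of the chair crosses a barrier of 11.9 kcal/mol. The path began from one starting conformer. The step ends 8.7 kcal/mol above its start, and the twist-boat sits behind a return barrier of 3.2 kcal/mol. The step stops short of the opposite chair, which was not calculated. Then the ring itself. The total of the bond angles around N5 goes from about 350° in the chair to 351° at the transition state and to about 345° in the twist-boat. The total pucker of the ring moves from 0.56 Å through 0.58 Å at the transition state to 0.76 Å. The potential aims to copy ωB97M-V/def2-TZVPD. How did the forecast do? On the barrier the forecaster said 9.5 kcal/mol, which is 2.4 kcal/mol too low. The guess for end minus start, 4.0 kcal/mol, turned out 4.7 kcal/mol too low.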